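Which bonds have to change to get from one side to the other in `COc1ccc([CH:6]=[N+:3]=[N-:5])cc1.Cl[C:2]#[CH:7]>>COc1ccc([C@H:6]2[N:3]=[N:5][CH:7]=[C:2]2Cl)cc1`?

Two bonds have to be made: C6-C2 and N5-C7. Among the bonds already there, C6-N3 drops to a single bond and C2-C7 drops to a double bond. As drawn, from left to right, this step is a 1,3-dipolar cycloaddition of a diazo compound to an alkyne.

Let us take the molecules in turn. On the left stands `COc1ccc([CH:6]=[N+:3]=[N-:5])cc1`, in which C6 carries one hydrogen and a benzene ring with a methoxy group para to it. C6 is double-bonded to N3, which bears the formal plus charge, and the terminal N5 bears the formal minus charge. The partner is `[CH:7]#[C:2]Cl`, where a triple bond joins C2, which carries the chlorine, to C7, which carries the hydrogen. The new C6-C2 bond joins the diazo carbon to the chlorine-bearing carbon, and the new N5-C7 bond joins the terminal nitrogen to the hydrogen-bearing carbon. The product `COc1ccc([C@H:6]2[N:3]=[N:5][CH:7]=[C:2]2Cl)cc1` contains a five-membered ring of C6, N3, N5, C7 and C2, and it has no formal charges. C6 holds four different groups there: hydrogen, the aryl ring, N3 and C2. The product is drawn as one enantiomer at that centre.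

No structure was relaxed in a solvent model: each such model acts on the gas-phase geometries as they are; barriers are told in electronic energy, at B3LYP-D3(BJ)/def2-SVP; every barrier is taken from the separated molecules. This step's barrier stands at 11.7 kcal/mol in a conductor-like polarizable continuum model of acetonitrile and at 10.6 kcal/mol in the SMD (solvation model based on density) continuum model of acetonitrile: a change of -1.1 kcal/mol. Among the steps counted for the class, 520 in all, a median shift of -0.8 kcal/mol is found, and a span of -1.3 kcal/mol to -0.2 kcal/mol for eight of ten; this step is one of the counted; it lies within that span. Should a further step of the class come up, to get the barrier in the SMD model of acetonitrile, take 0.8 kcal/mol off the one in the conductor-like model of acetonitrile, the margin being 0.6 kcal/mol, the span's greatest distance from the median; what the margin covers is the shift's spread among the counted steps, not a model's error; more than half of the median shift is margin here (0.6 kcal/mol of 0.8 kcal/mol): the direction carries to a further step, the size much less so. Worked through for this step, 11.7 kcal/mol less 0.8 kcal/mol equals 10.9 kcal/mol; in the SMD model of acetonitrile the calculation finds 10.6 kcal/mol; the two lie 0.3 kcal/mol apart, inside the margin; with nothing taken off the gap would be 1.1 kcal/mol.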